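Question: for the ring contraction `[H]/N=[C:7]1/[N:1]=[CH:2]NC[N:9]1C>>C[N:9]1CN[CH:2]1[N:1]=[C:7]=N`, how high is the barrier, how long are the two changing bonds to N9 at the saddle point, and where along the path does the transition state lie?

The forecaster could see the two drawn structures, the list of bonds that change, and the method that was to be applied. It could see no energy, no geometry and no bond order. What the structures show is this. In the reactant `[H]/N=[C:7]1/[N:1]=[CH:2]NC[N:9]1C` the methylated nitrogen N9 sits in a six-membered ring and is bonded to C7, the carbon that carries the exocyclic imine group. C7 is bonded to N1, and N1 is doubly bonded to C2. In the product `C[N:9]1CN[CH:2]1[N:1]=[C:7]=N` N9 is bonded to C2, so the ring now has four members, and C7 stands outside the ring with a double bond to each of its two nitrogen neighbours. The bond N9-C2 forms and the bond N9-C7 breaks. The drawn double bond C2-N1 drops to a single bond, and C7-N1 rises to a double bond. The reacting atoms N9, C7, N1 and C2 make a ring of four atoms at the saddle point.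

The forecaster pictured a shift of N9 from one carbon to the other across the bridging N1. The forecaster reasoned that the lone pair on N9 could not interact well with both carbon ends at once. It reasoned further that the product would pay for its small ring and for the loss of the reactant's conjugation, which it mistakenly took to be cyclic, though a saturated ring carbon breaks the loop. From these points the forecaster concluded that the climb should be costly, and it committed to a value on those grounds. The forecaster argued that a product lying above the reactant should lend its look to the transition state. It therefore expected the new bond to be already fairly short and the old bond to be stretched beyond it.

Now the calculation, geometry before energy. At the saddle point the calculation gives N9-C2 at 1.73 Å at the transition state, against N9-C2 at 1.46 Å at the product end of the path. On this length: the blind forecast of 1.80 Å for N9-C2 at the transition state came out 0.07 Å too long, which counts as a hit. For the bond that is given up, the calculation gives N9-C7 at 1.60 Å, against N9-C7 at 1.42 Å at the reactant end of the path. On this second length: the blind forecast of 1.90 Å for N9-C7 at the transition state came out 0.30 Å too long.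

The next question is how far each bond has come. A word on terms: by bond order is meant the Wiberg bond order in the IAO basis, by charge the IAO charge, at B3LYP-D3(BJ)/def2-SVP. The calculation gives a bond order of 0.65 for N9-C2 at the transition state and a bond order of 0.74 for N9-C7. Expressed as progress, N9-C2 stands at 67% of its change in bond order, while N9-C7 stands at 30% of its change in bond order. The calculation adds that on average the two forming and breaking bonds stand at 48% of their change in bond order. On the place of the saddle point along the path: the blind forecast that the transition state would be late does not hold: the transition state is central.

The saddle point itself is identified by a single imaginary frequency of 454i cm-1, and N9-C2 makes up 91% of the stretching of the two forming and breaking bonds in the imaginary mode.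

What remains is the height of the climb. As a convention, what follows is electronic energy at ωB97M-V/def2-TZVP on geometries from B3LYP-D3(BJ)/def2-SVP in the gas phase wherever nothing else is named, with each barrier counted from the minimum at the reactant end of the path. Between the two ends the calculation gives a reaction energy of 30.1 kcal/mol in electronic energy between the minima at the two ends of the path at ωB97M-V/def2-TZVP//B3LYP-D3(BJ)/def2-SVP in the gas phase. For the climb it gives a barrier in electronic energy above the minimum at the reactant end of the path at ωB97M-V/def2-TZVP//B3LYP-D3(BJ)/def2-SVP in the gas phase that comes to 66.8 kcal/mol. On the barrier: the blind forecast of 48.0 kcal/mol for the barrier in electronic energy above the minimum at the reactant end of the path at ωB97M-V/def2-TZVP//B3LYP-D3(BJ)/def2-SVP in the gas phase came out 18.8 kcal/mol too low.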